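Right, class, take the drawing and read off the bonds that have to change: `[CH2:4]=[CH:6][O-:5].c1coc(/[CH:7]=[CH:10]/[CH:3]=[O:2])c1>>c1coc([C@H:7]([CH2:4][CH:6]=[O:5])/[CH:10]=[CH:3]/[O-:2])c1`. C4-C7 forms, and that is the new bond joining the two molecules. In the small partner, C4-C6 drops to a single bond and C6-O5 rises to a double bond. In the other partner, C7-C10 drops to a single bond, C10-C3 rises to a double bond, and C3-O2 drops to a single bond. Where does the negative charge stand? On O5 to the left of the arrow, on O2 to the right of it. What carries C7? A five-membered ring with one oxygen in it. And C3 is the aldehyde carbon, with O2 attached.

As drawn, from left to right, this step is a Michael addition of an enolate or phenolate through carbon.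

You now have one saddle point and several open questions. How high is it? Counted from where? Does the height stay put when you change the method?

You need a convention for any of this: barriers are counted from the separated molecules; the geometries were optimised in that medium too; unless something else is named they are given in electronic energy, in a conductor-like polarizable continuum model of dimethyl sulfoxide, at ωB97M-V/def2-TZVP//B3LYP-D3(BJ)/ma-def2-SVP (with p functions on hydrogen). The calculation gives this step a 7.5 kcal/mol barrier in electronic energy above the separated molecules at ωB97M-V/def2-TZVP//B3LYP-D3(BJ)/ma-def2-SVP (with p functions on hydrogen) in a conductor-like polarizable continuum model of dimethyl sulfoxide.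

But the two partners also form a complex on their way to the saddle point, and you may count from there. Taken from that minimum, the same saddle point carries a 9.4 kcal/mol barrier in electronic energy above the complex of the two partners at ωB97M-V/def2-TZVP//B3LYP-D3(BJ)/ma-def2-SVP (with p functions on hydrogen) in a conductor-like polarizable continuum model of dimethyl sulfoxide. How far apart do the two zeros lie at the geometry's own level? Counted from the complex of the two partners the barrier in electronic energy at B3LYP-D3(BJ)/ma-def2-SVP (with p functions on hydrogen) in a conductor-like polarizable continuum model of dimethyl sulfoxide is 1.5 kcal/mol higher than counted from the separated molecules. The depth of the complex is no sharp number here: in a double-zeta basis close partners borrow each other's basis functions, and that lowers both the complex and the transition state by a few kcal/mol against the separated molecules.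

Now keep the structures as they are and change the method for the energy. What do you get from each of the four levels? The barrier in electronic energy above the separated molecules in a conductor-like polarizable continuum model of dimethyl sulfoxide, always with the saddle point and the minima on both sides as optimised at B3LYP-D3(BJ)/ma-def2-SVP (with p functions on hydrogen), comes to 3.9 kcal/mol at B3LYP-D3(BJ)/ma-def2-SVP (with p functions on hydrogen), 4.8 kcal/mol at B3LYP-D3(BJ)/def2-TZVP, 6.9 kcal/mol at M06-2X/def2-TZVP and 7.5 kcal/mol at ωB97M-V/def2-TZVP.

And where does the step lead, once the new bond stands? The step has a -9.3 kcal/mol reaction energy in electronic energy between the minima at the two ends of the path at B3LYP-D3(BJ)/ma-def2-SVP (with p functions on hydrogen) in a conductor-like polarizable continuum model of dimethyl sulfoxide. It also has a -14.4 kcal/mol reaction energy in electronic energy between the minima at the two ends of the path at ωB97M-V/def2-TZVP//B3LYP-D3(BJ)/ma-def2-SVP (with p functions on hydrogen) in a conductor-like polarizable continuum model of dimethyl sulfoxide.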